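Find the bonds that have to be made and broken, by their labels, in this reaction: `C[C:8]1=[C:9](c2ccccn2)[N:4](C)[C:2](=[O:1])[C:7]1=O>>C[C:8](/[C:9](c1ccccn1)=[N:4]/C)=[C:7]=O.[C-:2]#[O+:1]`. As drawn, from left to right, this step is a loss of carbon monoxide from a pyrrole-2,3-dione to an imidoylketene.

What are you looking at on the left? One molecule, a five-membered ring of four carbons and one nitrogen. Walk round it and you meet N4, C2, C7, C8 and C9. N4 is the ring nitrogen, bonded to C2 and C9, and it carries a methyl group. C2 is a carbonyl carbon, double-bonded to O1, and C7 is a second carbonyl carbon, so the ring holds two adjacent carbonyl groups joined by C2-C7. C8 bears a methyl group. C9 bears a pyridine ring, attached through the carbon next to the pyridine nitrogen. C8 and C9 share the ring's double bond.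

Which bonds go? N4-C2 breaks and C2-C7 breaks. These are the two ring bonds on either side of C2, so C2 departs with O1 as a separate molecule. Does anything form between atoms that were apart? Nothing does: every other change is one of order, along bonds already there. C2-O1 rises to a triple bond, and that pair is the carbon monoxide on the right. C7-C8 rises to a double bond, and C7 with its oxygen is now the end of a ketene, with C8 still bearing its methyl group. N4-C9 rises to a double bond, an imine whose nitrogen keeps its methyl group and whose carbon keeps the pyridine ring. C8-C9 drops to a single bond, the one link between those two units of the open chain.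

Barriers from the reactant at its lowest located minimum, in electronic energy, in the gas phase, on geometries optimised at B3LYP-D3(BJ)/def2-SVP. From M06-2X/def2-TZVP to ωB97M-V/def2-TZVP this step's barrier goes from 49.0 kcal/mol to 48.6 kcal/mol: by -0.4 kcal/mol. Among the 176 steps of its class computed alike the median move is +0.1 kcal/mol; between -0.3 kcal/mol and +0.5 kcal/mol lie eight of ten: this step lies under the lower end of that span. Between M06-2X/def2-TZVP and ωB97M-V/def2-TZVP the class's median move is small, +0.1 kcal/mol: on a next step of this class computed alike it is the allowance that counts: 0.4 kcal/mol around the barrier at M06-2X/def2-TZVP with the median added, as in eight of ten or more of these steps. For this step the sum is 49.1 kcal/mol and the barrier at ωB97M-V/def2-TZVP 48.6 kcal/mol: 0.5 kcal/mol apart, outside the allowance; taken as it is, the barrier at M06-2X/def2-TZVP misses that at ωB97M-V/def2-TZVP by 0.4 kcal/mol; this step is itself among the 176 steps counted.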